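What barrier and what transition state belong to the step `O=C[C:2]([CH:1]=[CH2:6])=[CH2:9].CC(=O)OC[CH:4]=[O:5]>>CC(=O)OC[C@H:4]1[CH2:9][C:2](C=O)=[CH:1][CH2:6][O:5]1`?

On seeing the structures, the forecaster judged the electronic pairing of the two molecules to be poor. It reasoned that the formyl group on C2 would make the carbon chain electron-poor. The forecaster reasoned that C9 would be electrophilic, yet it would have to bond to C4. That carbonyl carbon should be electrophilic as well. The forecaster judged the pairing of C6 with O5 to be no donor-acceptor match either. The forecaster thought an aldehyde a sluggish partner even in the best case. With nothing present to polarise the carbonyl group, these mismatches should push the barrier up.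

For the geometry, the two forming bonds should differ noticeably. The forecaster argued that a bond to a carbonyl oxygen would be the looser partial bond at the transition state. It reasoned that the interaction of the oxygen lone pair would be weak and that the finished carbon-oxygen bond would be short. The forecaster expected C6-O5 to be the looser contact of the two, and C9-C4 should be the tighter. The forecaster reasoned that both bonds would be stretched by comparable fractions of their final lengths, so the transition state should be central.

The step drawn here, read from left to right, is a hetero-Diels-Alder reaction of a diene with a heterodienophile.

Partner A is `[CH2:6]=[CH:1][C:2](=[CH2:9])C=O`, which bears C1, C2, C6 and C9, and partner B is `CC(=O)OC[CH:4]=[O:5]`, which bears C4 and O5.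

The drawn structures tell which bonds are involved. C9 joins C4 and C6 joins O5, so a ring closes. The product ring holds six atoms: C4, C9, C2, C1, C6 and O5. C2-C1 rises to a double bond. C9-C2 and C1-C6 drop to a single bond, and C4-O5 drops to a single bond as well. The formyl group stays on C2, and the acetoxymethyl chain stays on C4. Along the path the bonds change in one stage.

How long are the two new bonds at the saddle point? The optimised structure has C9-C4 at 2.09 Å at the transition state and C9-C4 at 1.53 Å at the product end of the path. The blind forecast of 2.05 Å for C9-C4 at the transition state proved 0.04 Å too short, which counts as a hit. The new carbon-oxygen bond comes with C6-O5 at 2.05 Å and C6-O5 at 1.41 Å at the product end of the path. On this contact, the blind forecast of 2.35 Å for C6-O5 at the transition state proved 0.30 Å too long.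

By bond order is meant the Wiberg bond order in the IAO basis, by charge the IAO charge, at B3LYP-D3(BJ)/def2-SVP. With that measure, the two new bonds show a bond order of 0.43 for C9-C4 at the transition state and a bond order of 0.34 for C6-O5. The carbon chain of partner A shows a bond order of 1.35 for C2-C1, a bond order of 1.39 for C9-C2 and a bond order of 1.49 for C1-C6. The carbonyl group of partner B shows a bond order of 1.47 for C4-O5. C9-C4 stands at 43% of its change in bond order, and C6-O5 stands at 35% of its change in bond order. The two forming bonds have made 39% of their change in bond order on average. The same structure has a synchronicity of 0.89 at the transition state. As to the look of the saddle point, the blind forecast that the transition state would be central does not hold: the transition state is early.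

What does it cost to bring the two partners into this shape? Here the level is ωB97M-V/def2-TZVP//B3LYP-D3(BJ)/def2-SVP in the gas phase, energies are told in electronic energy and a barrier is measured from the separated molecules, save where something else is named. The transition state computed for this step is the exo one. Splitting the climb at the optimisation level itself, the 23.7 kcal/mol of electronic energy to distort partner A, the 14.7 kcal/mol of electronic energy to distort partner B and the electronic interaction energy of -20.1 kcal/mol between them add up to the barrier of 18.3 kcal/mol in electronic energy above the separated molecules at B3LYP-D3(BJ)/def2-SVP in the gas phase.

How does a continuum medium act on this climb? The barrier, counted from the separated molecules, rises by 2.2 kcal/mol on the way from the gas phase into a conductor-like polarizable continuum model of acetonitrile, at B3LYP-D3(BJ)/def2-SVP, in electronic energy. The barrier, counted from the separated molecules, rises by 1.6 kcal/mol on the way from the gas phase into the SMD (solvation model based on density) continuum model of acetonitrile, at B3LYP-D3(BJ)/def2-SVP, in electronic energy. The barrier, counted from the separated molecules, moves by 0.7 kcal/mol on the way from the gas phase into the SMD (solvation model based on density) continuum model of toluene, at B3LYP-D3(BJ)/def2-SVP, in electronic energy: the two values count as about the same.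

What is the balance between the two ends of the step? The calculation arrives at a reaction energy of -32.8 kcal/mol at ωB97M-V/def2-TZVP//B3LYP-D3(BJ)/def2-SVP in the gas phase, in electronic energy, between the separate, relaxed molecules of the two sides.

The question from the start returns: how high is the barrier? The barrier in electronic energy above the separated molecules in the gas phase, always with the saddle point and the minima on both sides as optimised at B3LYP-D3(BJ)/def2-SVP, comes to 18.3 kcal/mol at B3LYP-D3(BJ)/def2-SVP, 24.9 kcal/mol at B3LYP/6-31G(d), 17.2 kcal/mol at B3LYP-D3(BJ)/6-31G(d), 20.8 kcal/mol at M06-2X/6-31G(d) and 24.5 kcal/mol at ωB97M-V/def2-TZVP. The blind forecast of 29.0 kcal/mol for the barrier in electronic energy above the separated molecules at ωB97M-V/def2-TZVP//B3LYP-D3(BJ)/def2-SVP in the gas phase proved 4.5 kcal/mol too high.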